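`[CoH:4]<-1(<-[C-:1]#[O+])(<-[C-]#[O+])(<-[CH2:6]=[CH:3]1Cn1ncc2n(c1=O)c(nc2Br)Cc1ccccc1)<-[C-:5]#[O+]`

The fused imidazole and triazinone rings, with the bromine on the imidazole and the benzyl group on the carbon between its two nitrogens, stay the same on both sides of the step, and one methylene group still ties the triazinone nitrogen to C3. The metal Co4 likewise keeps its carbonyl ligands, among them those through C1 and C5. What changes lies at the other end of that methylene link, in the alkene C3-C6 and the hydride H4 on the metal. The step reads `[CoH:4]<-1(<-[C-:1]#[O+])(<-[C-]#[O+])(<-[CH2:6]=[CH:3]1Cn1ncc2n(c1=O)c(nc2Br)Cc1ccccc1)<-[C-:5]#[O+]>>[Co:4](<-[C-]#[O+])([CH2:6][CH2:3]Cn1ncc2n(c(nc2Br)Cc2ccccc2)c1=O)(<-[C-:1]#[O+])<-[C-:5]#[O+]`. The step is an insertion of an alkene into a cobalt-hydrogen bond that gives the linear alkyl. An arrow marks a ligand atom that lends electrons to the metal, and arrows from neighbouring carbons stand together for one side-on hold. In the starting complex Co4 bears three carbon monoxide ligands. Alongside them the metal carries H4 and the alkene C3-C6 through both of its carbons, while in the end drawing C6 alone ties the alkyl chain to Co4. C3-H4 forms while Co4-H4 and Co4-C3 turn into an agostic contact. OrbMol v2 (a neural network potential) yielded geometries and energies; OrbMol v2 was fitted to ωB97M-V/def2-TZVPD, and a small network trained at this level on like steps corrected both geometries and energies.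

The drawing leaves several matters open. Which spin state does the complex carry? The complex was treated as a singlet throughout. How many ways of placing the ligands around cobalt were tried? One arrangement of the ligands was computed. Which ligand stands across from the hydride, and does it keep that place? At the start C5 stands opposite H4 on Co4, and at the end it stands beside H4. How does the alkene stand towards the cobalt-hydrogen bond before anything moves? At the start the alkene is already lined up with the bond from Co4 to H4. Do H4 and C3 part from the metal once the alkyl has formed? It is not drawn, but at the end H4 and C3 are still held by Co4, an agostic contact. Does any other part of the molecule, such as the carbon-bromine bond, come into question? No other reactive group of the molecule was tested.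

The lengths then trace the transfer. C3-C6 is 1.36 Å at the start, 1.40 Å in the transition state and 1.50 Å at the end. Co4-H4 moves from 1.48 Å at the start to 1.50 Å at the transition state and to 1.76 Å at the end, and C3-H4 is 1.65 Å at the saddle and 1.17 Å at the end. At the start Co4-C3 is 2.21 Å, at the saddle point 2.14 Å, at the end 2.23 Å. Co4-C6 runs from 2.09 Å at the saddle to 1.96 Å at the end. The angle Co4-H4-C3 measures 85° at the transition state, and the angle C6-Co4-H4 measures 89° in the transition state. Co4-C1 is 1.78 Å at the start, 1.80 Å at the transition state and 1.80 Å at the end.

Numbers mean gas-phase electronic energy, measured from the starting form. The step takes a climb of 2.0 kcal/mol to the saddle point. One starting conformer stands behind the barrier. The second minimum sits 7.8 kcal/mol below the first, which leaves a return barrier of 9.8 kcal/mol. One barrier of the step, forward or back, is near the error of the method. Zero-point energy is not part of the electronic energies, while a hydrogen moves in this step. The other steps of the cycle were left out. Which carbon ends on cobalt was set by the drawing and not found by the calculation.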